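The dipole `FC(F)[C:2]#[N+:3][S-:7]` carries a difluoromethyl group on C2, with both fluorine atoms on the carbon attached to C2. As drawn, C2 is joined to N3 by a triple bond, N3 bears a formal positive charge and S7, at the other end, a formal negative charge. The ketone `COC[C:9](c1ncco1)=[O:5]` has its carbonyl carbon C9 double-bonded to O5. C9 also holds a methoxymethyl group, whose oxygen lies two bonds from C9, and an oxazole ring, attached through the ring carbon that stands between ring nitrogen and ring oxygen.

The dipole has two ends, C2 and S7, and the carbonyl group has two atoms, C9 and O5, so two pairings are open. Each pairing joins the two molecules through two new bonds. Each product as drawn holds a five-membered ring.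

In the carbon to dipole sulfur path, `FC(F)[C:2]#[N+:3][S-:7].COC[C:9](c1ncco1)=[O:5]>>COC[C@@:9]1(c2ncco2)[S:7][N:3]=[C:2](C(F)F)[O:5]1`, C2-O5 forms and S7-C9 forms. Its product is `COC[C@:9]1(c2ncco2)[O:5][C:2](C(F)F)=[N:3][S:7]1`, where the ring runs from C9 through S7, N3 and C2 to O5. The carbon to dipole carbon path: this way round is one of two ways in which these two partners could add; calculation alone does not settle which way such partners take in an experiment. On this path C2-C9 forms and S7-O5 forms. Its product is `COC[C@@:9]1(c2ncco2)[O:5][S:7][N:3]=[C:2]1C(F)F`, where the ring runs from C9 through C2, N3 and S7 to O5, and sulfur stands between nitrogen and oxygen.

In both products O5-C9 drops to a single bond, and C2-N3 is drawn as a double bond. C9 keeps its methoxymethyl group and oxazole ring on either path, and C2 keeps its difluoromethyl group. The paths differ in what C2 and S7 receive: oxygen and carbon in one case, carbon and oxygen in the other.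

Three questions stand open. How close have the reacting atoms come at each transition state? How high is each barrier? And what sets one transition state apart from the other?

The calculation locates one saddle point for each pairing. One has lengths of 1.96 Å for C2-O5 and 2.61 Å for S7-C9 at the transition state of the carbon to dipole sulfur path. The other has lengths of 1.97 Å for C2-C9 and 2.41 Å for S7-O5 at the transition state of the carbon to dipole carbon path.

Now the barriers. What follows is electronic energy at ωB97M-V/def2-TZVP on geometries from B3LYP-D3(BJ)/def2-SVP in the gas phase wherever nothing else is named, with each barrier counted from the separated molecules. Set side by side, from the carbon to dipole sulfur path to the carbon to dipole carbon path the barrier in electronic energy above the separated molecules at ωB97M-V/def2-TZVP//B3LYP-D3(BJ)/def2-SVP in the gas phase goes up by 8.1 kcal/mol, from 3.7 kcal/mol to 11.8 kcal/mol. Of the two routes examined, the carbon to dipole sulfur path is favoured over the carbon to dipole carbon path, of the paths computed. For comparison, the barrier in electronic energy above the separated molecules at B3LYP-D3(BJ)/def2-SVP in the gas phase on the carbon to dipole sulfur path, 0.3 kcal/mol, is lower than that on the carbon to dipole carbon path, 8.3 kcal/mol. As for the products, the reaction energy in electronic energy between the separate, relaxed molecules of the two sides at ωB97M-V/def2-TZVP//B3LYP-D3(BJ)/def2-SVP in the gas phase on the carbon to dipole carbon path, -33.8 kcal/mol, is higher than that on the carbon to dipole sulfur path, -45.2 kcal/mol.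

That leaves the transition states themselves. The charges are IAO charges and the bond orders are of Wiberg's kind, in the IAO basis, at B3LYP-D3(BJ)/def2-SVP. Where does each saddle point stand along its path? The transition state of the carbon to dipole sulfur path is early, and the transition state of the carbon to dipole carbon path is central.

Next come the atoms of the two molecules. On the ketone side the calculation places 0.28 e on C9 at the transition state of the carbon to dipole sulfur path and -0.43 e on O5. The same two atoms hold 0.23 e on C9 at the transition state of the carbon to dipole carbon path and -0.46 e on O5. On the dipole, at C2, the charge on C2 at the transition state of the carbon to dipole sulfur path, 0.19 e, is more positive than that at the transition state of the carbon to dipole carbon path, 0.08 e. At the other end of the dipole, the charge on S7 at the transition state of the carbon to dipole sulfur path, 0.07 e, is more negative than that at the transition state of the carbon to dipole carbon path, 0.29 e.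

Does the charge on S7 go along with the barrier in this pair?

In this pair the lower barrier in electronic energy above the separated molecules at ωB97M-V/def2-TZVP//B3LYP-D3(BJ)/def2-SVP in the gas phase goes with the less positive charge on S7 at the transition state.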